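At the reactant end of the path, before any bond has started to change, there is one open-chain molecule on the page: `N#CCCCC(=O)C=[N+]=[N-]`. Its labelled atoms and the whole change are given by `N#CCC[CH2:5][C:4](=O)[CH:7]=[N+:1]=[N-:2]>>N#CCC[CH2:5][CH:7]=[C:4]=O.[N:1]#[N:2]`. The step drawn here, read from left to right, is a Wolff rearrangement.

Read the reactant from its reacting end. N2 is the terminal nitrogen and carries the formal negative charge. N1 is the inner nitrogen, carries the formal positive charge and is bonded to C7. C7 is the diazo carbon: it bears one hydrogen, N1 and C4. C4 is the carbonyl carbon, with its oxygen doubly bonded, and it stands between C7 and C5. C5 is a plain methylene carbon with two hydrogens. Beyond C5 the chain runs through two further methylene groups and ends in the cyano group. The diazo group and the carbonyl group therefore sit side by side on C7 and C4, and the chain is attached to C4 through C5. The formal charges on N1 and N2 cancel, and the reactant carries no net charge.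

Three bonds form or break in this step. C7-N1 breaks, and the two nitrogen atoms leave as `[N:1]#[N:2]`. C5-C4 breaks. C5-C7 forms. In the reactant C5 is bonded to C4 and to the next methylene group of the chain; in the product it is bonded to C7 and to that same methylene group. Two other bonds differ between the drawn structures. C4-C7 is drawn single in the reactant and double in the product. N1-N2 is drawn double in the reactant and triple in the product. The carbon-oxygen bond is drawn double on both sides.

The other product is the ketene `N#CCC[CH2:5][CH:7]=[C:4]=O`. In it C4 bears the oxygen and C7 and has no other group. C7 bears its one hydrogen and C5, and the chain that stood on C4 now stands on C7. C5 still has its two hydrogens, and the cyano group at the far end of the chain is drawn the same on both sides.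

Energies are electronic, at B3LYP-D3(BJ)/def2-SVP in the gas phase, counted from the minimum at the reactant end of the path; how far a bond has come means the share made of its change in Wiberg bond order between the path's two ends. The barrier comes to 45.0 kcal/mol, the reaction energy to -22.8 kcal/mol. The saddle point has C5-C7 at 2.20 Å (bond order 0.19), C5-C4 at 1.60 Å (bond order 0.80) and C7-N1 at 2.26 Å (bond order 0.18). There the three forming and breaking bonds have come 41% of their way on the mean; in its class, 90 steps computed alike, the median is 40% and eight of ten lie between 39% and 41%: this step lies at the upper edge of that span, within a point of its end. Halved at the median of their reaction energies, -23.2 kcal/mol, these steps show a median of 40% at the saddle points of the more downhill half and of 40% in the other half: within a point of each other: in this class the two halves do not part; this step is of the less downhill half. Taken class by class, 87 classes computed alike: the classes' saddle points lie at a median of 27% in the third with the most downhill median reaction energies (-107.9 kcal/mol to -31.5 kcal/mol), 39% in the middle third, 51% in the third at the uphill end (-9.5 kcal/mol to +39.7 kcal/mol); this step's class, at -23.2 kcal/mol, belongs to the middle third; for related steps textbooks know this direction, the more downhill the earlier the saddle point, as the Hammond postulate. Eight of ten or more of the steps of this step's class keep within one point of its median; allow for as much on a next step of the class. On the same geometries the more reliable ωB97M-V/def2-TZVP gives this step a barrier of 34.9 kcal/mol and a reaction energy of -33.3 kcal/mol. At ωB97M-V/def2-TZVP the median reaction energy for this step's class would be about -33 kcal/mol in place of -23.2 kcal/mol.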